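Student: What happens in `c1ccc([N+:4](=[CH2:1])[O-:8])cc1.C[Se][CH:3]=[CH2:7]>>C[Se][C@H:3]1[CH2:1][N:4](c2ccccc2)[O:8][CH2:7]1`, and how high is the barrier?

Tutor: Start with the drawing. Partner A is `[CH2:1]=[N+:4]([O-:8])c1ccccc1`, which bears C1, N4 and O8, and partner B is `[CH2:7]=[CH:3][Se]C`, which bears C3 and C7. On partner A, a phenyl ring sits on N4, which carries a formal positive charge; O8 next to it carries a formal negative charge, and C1 is a methylene end. On partner B, a methylseleno group sits on C3, and C7 is a methylene end. The step drawn here, read from left to right, is a 1,3-dipolar cycloaddition of a nitrone to an alkene.

Now compare the two sides. C1-C3 forms and O8-C7 forms, so a five-membered ring closes. C1-N4 drops to a single bond, and C3-C7 drops to a single bond. That leaves several questions. Does the path have one stage or more? How long are the new bonds at the saddle point, and how far has each come?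

In the calculation, the path runs in one stage. The transition state is endo, and its reacting atoms form a ring of five atoms. It has lengths of 2.16 Å for C1-C3 and 2.14 Å for O8-C7 at the transition state. The finished ring has C1-C3 at 1.55 Å at the product end of the path and O8-C7 at 1.43 Å.

To measure progress, we need a definition. By bond order is meant the Wiberg bond order in the IAO basis, by charge the IAO charge, at B3LYP-D3(BJ)/def2-SVP. C1-C3 has covered 40% of the way to its product bond order at the transition state, and O8-C7 has covered 35% of the way to its product bond order. C1-C3 and O8-C7 are about equally far along at the transition state. The two drawn double bonds stand at C1-N4 with a bond order of 1.34 at the transition state and C3-C7 with a bond order of 1.53. Where on the path does this point lie? The saddle point is early.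

Now the energies. Unless the sentence names something else, read every energy as enthalpy at ωB97M-V/def2-TZVP on geometries from B3LYP-D3(BJ)/def2-SVP in the gas phase and every barrier as measured from the separated molecules. The calculation gives a 12.3 kcal/mol barrier above the separated molecules, in enthalpy at ωB97M-V/def2-TZVP//B3LYP-D3(BJ)/def2-SVP in the gas phase. The step ends at a -34.7 kcal/mol reaction energy between the separate, relaxed molecules of the two sides, in enthalpy at ωB97M-V/def2-TZVP//B3LYP-D3(BJ)/def2-SVP in the gas phase.

Which pairing of frontier orbitals has the narrower gap? The gap from the HOMO of partner B to the LUMO of partner A at B3LYP-D3(BJ)/def2-SVP, 4.2 eV, is smaller than the gap from the HOMO of partner A to the LUMO of partner B at B3LYP-D3(BJ)/def2-SVP, 6.4 eV. And what does it cost to bend each partner into shape? The electronic distortion energy of partner A at B3LYP-D3(BJ)/def2-SVP in the gas phase, 12.1 kcal/mol, is larger than that of partner B, 8.3 kcal/mol. The pay-back comes once the distorted partners interact: the 12.1 kcal/mol of electronic energy to distort partner A, the 8.3 kcal/mol of electronic energy to distort partner B and the electronic interaction energy of -15.3 kcal/mol between them add up to the barrier of 5.1 kcal/mol in electronic energy above the separated molecules at B3LYP-D3(BJ)/def2-SVP in the gas phase.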